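The forecaster thought of a cycloreversion as soon as it saw this four-membered lactone: one event that would split the ring into an alkene and carbon dioxide.

Let us put it on the board, with `C[C@@:5]1(c2ccc(Cl)cc2)[CH2:2][C:3](=O)[O:9]1` on the left and `[CH2:2]=[C:5](C)c1ccc(Cl)cc1` and `O=[C:3]=[O:9]` on the right. We have C5, C2, C3 and O9 in the ring. C5 carries a methyl group and a para-chlorophenyl group, and C3 carries the carbonyl oxygen. Reading across the arrow, C2-C3 and C5-O9 break, C2-C5 rises to a double bond, and O9-C3 rises to a double bond.

Let us stay with that drawing for a moment and follow the forecaster's line of thought. The forecaster reasoned that a symmetric concerted split of a four-membered ring would be forbidden. It expected a polarized transition state, with the carbon-oxygen bond of the ring largely parted before the carbon-carbon bond. The forecaster argued that C5 would be a good home for positive charge as C5-O9 stretched. A tertiary benzylic centre should carry that charge with help from the aryl ring and the methyl group. The forecaster judged that the barrier should therefore lie lower than for the unsubstituted parent lactone. It pictured a C5-O9 distance stretched a long way and a C2-C3 bond stretched only a little. The forecaster reasoned that opening the ring to carbon dioxide would release energy and pull the transition state toward the reactant side, and that the uneven cleavage would keep it from being truly early. The forecaster concluded that the transition state would be central.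

Now we let the calculation speak, and we take the bonds one at a time. We begin with the carbon-carbon bond of the ring. The optimised lactone has C2-C3 measuring 1.52 Å at the reactant end of the path. Then comes C2-C3 measuring 1.69 Å at the transition state. The forecast of 1.85 Å for C2-C3 came out 0.16 Å too long.

Now we cross the ring to the carbon-oxygen bond. We start this one with C5-O9 measuring 1.48 Å at the reactant end of the path, and then we reach C5-O9 measuring 2.28 Å at the transition state. The forecast of 2.05 Å for C5-O9 came out 0.23 Å too short.

Next we want a measure of how far each bond has travelled. For that, the bond orders are of Wiberg's kind, in the IAO basis and the charges are IAO charges, at B3LYP-D3(BJ)/def2-SVP. The saddle point carries a bond order of 0.67 for C2-C3 at the transition state and a bond order of 0.14 for C5-O9. The other two bonds on our list come with a bond order of 1.17 for C2-C5 and a bond order of 1.49 for O9-C3. In terms of progress, C2-C3 stands at 29% of its change in bond order, and C5-O9 stands at 84% of its change in bond order. The two breaking bonds have made 57% of their change in bond order on average, with a synchronicity of 0.51 at the transition state. On the overall position of the saddle point, the blind forecast that the transition state would be central holds: this is a central transition state. Along the path the bonds change in one stage. At the transition state, C5-O9 is further along than C2-C3.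

One number is left for the board, the height of the climb. Barriers are counted from the minimum at the reactant end of the path; unless something else is named they are given in electronic energy, in the gas phase, at M06-2X/def2-TZVP//B3LYP-D3(BJ)/def2-SVP. For this fragmentation the calculation gives a barrier in electronic energy above the minimum at the reactant end of the path at M06-2X/def2-TZVP//B3LYP-D3(BJ)/def2-SVP in the gas phase that comes to 37.3 kcal/mol. The blind forecast of 31.0 kcal/mol for the barrier in electronic energy above the minimum at the reactant end of the path at M06-2X/def2-TZVP//B3LYP-D3(BJ)/def2-SVP in the gas phase came out 6.3 kcal/mol too low.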